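`CC(C)Oc1cc[c:5]([O:3][CH2:2][CH:4]=[CH2:7])[cH:6][cH:1]1`

C6-C7 has to form and O3-C2 has to break in `CC(C)Oc1cc[c:5]([O:3][CH2:2][CH:4]=[CH2:7])[cH:6][cH:1]1>>CC(C)OC1=[CH:1][C@H:6]([CH2:7][CH:4]=[CH2:2])[C:5](=[O:3])C=C1`. The step drawn here, read from left to right, is a Claisen-type [3,3]-sigmatropic rearrangement of an allyl vinyl or allyl aryl ether, sulfide or amine. I start on the left. O3 joins the ring carbon C5 to C2, a methylene carbon of the allyl chain. C2 carries C4. C4 is double-bonded to C7, the methylene end of the chain. C6 is the ring carbon beside C5, and it carries a hydrogen. C1 is the other ring neighbour of C6. The isopropoxy group stands on the ring, opposite C5.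

Now the right. C7 is bonded to C6, and C6 carries its hydrogen and the chain. C2 is now the free methylene end. O3 stays on C5 alone. C5-O3 rises to a double bond. C2-C4 rises to a double bond. C4-C7 drops to a single bond. The ring still has six atoms. That is what the drawing gives me, and I take it as settled.

Now I need numbers. I fix the terms: the setting, unless another is named: electronic energy, B3LYP-D3(BJ)/def2-SVP, the gas phase, with a barrier measured from the minimum at the reactant end of the path. Also, the bond orders are of Wiberg's kind, in the IAO basis.

I look at C6-C7 and O3-C2 along the path. The point at 50% of the stretch of the path in which the bonds change has an electronic energy at B3LYP-D3(BJ)/def2-SVP in the gas phase of 35.7 kcal/mol above the minimum at the reactant end of the path, with 2.35 Å for C6-C7 (bond order 0.28), 2.19 Å for O3-C2 (0.28). Where does the transition state for these two bonds lie? The transition state comes at 54% of the stretch of the path in which the bonds change. At the saddle point, the ring of O3, C2, C4, C7, C6 and C5 has the boat shape.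

How high is that saddle point, with C6-C7 forming and O3-C2 breaking? In the calculation, the climb comes out as a barrier of 35.9 kcal/mol in electronic energy above the minimum at the reactant end of the path at B3LYP-D3(BJ)/def2-SVP in the gas phase, next to a barrier of 43.4 kcal/mol in electronic energy above the minimum at the reactant end of the path at ωB97M-V/def2-TZVP//B3LYP-D3(BJ)/def2-SVP in the gas phase.

Do C6-C7 and O3-C2 change together or one after the other? Along the path C6-C7 lags behind O3-C2. Then the marks for each bond. O3-C2 reaches half of its change at 35% of the stretch of the path in which the bonds change, and C6-C7 reaches half of its change at 66% of that stretch. The path has a single stage.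

I move on along the path and return to C6-C7 and O3-C2. The point at 97% of the stretch of the path in which the bonds change has an electronic energy at B3LYP-D3(BJ)/def2-SVP in the gas phase of 22.1 kcal/mol above the minimum at the reactant end of the path, with 1.70 Å for C6-C7 (bond order 0.85), 2.57 Å for O3-C2 (0.02). The path goes on beyond the point at 97% of that stretch: the energy there is still 12.6 kcal/mol above the minimum at the product end of the path. The calculation gives a reaction energy of 9.5 kcal/mol in electronic energy between the minima at the two ends of the path at B3LYP-D3(BJ)/def2-SVP in the gas phase.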